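`COC(=O)[N:7]=[N+:6]=[N-:1].CCC(=O)/[CH:3]=[CH:5]/C`

Start with the ring of five atoms that the reacting atoms form at the transition state: N7, N6 and N1 of the azide, then C3 and C5 of the alkene. Here is the step as drawn: `COC(=O)[N:7]=[N+:6]=[N-:1].CCC(=O)/[CH:3]=[CH:5]/C>>CCC(=O)[C@H:3]1[N:1]=[N:6][N:7](C(=O)OC)[C@@H:5]1C`. The step drawn here, read from left to right, is a 1,3-dipolar cycloaddition of an azide to an alkene.

What can you read off the structures? N7 carries the ester group, and N1 stands at the other end of the azide chain. On the other partner, C3 carries the ketone carbonyl group and C5 carries the methyl group. Which bonds are new? Two bonds form, N7-C5 and N1-C3. C5-C3 drops to a single bond, and N7-N6 drops to a single bond. The transition state is s-cis: the oxygen of the non-reacting carbonyl group on C3 lies on the same side of its bond to C3 as the double bond C5-C3.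

Where does the geometry come from? The saddle point and the minima on both sides were optimised at B3LYP-D3(BJ)/def2-SVP, and every other level here is a single point on those structures. That leaves you three questions. What does each other level do to the barrier? How high is the barrier at each level? And what reaction energy does each level give? Energies are given in electronic energy at B3LYP-D3(BJ)/def2-SVP in the gas phase and a barrier is counted from the separated molecules, unless something else is named.

Take the shifts now, one level at a time. What happens when functional and basis set both change? With B3LYP-D3(BJ)/def2-SVP as the reference, PBE0-D3(BJ)/def2-TZVP//B3LYP-D3(BJ)/def2-SVP gives a barrier, counted from the separated molecules, that is 4.0 kcal/mol higher, in electronic energy in the gas phase. Now take a second functional and keep the basis set of the geometry. With B3LYP-D3(BJ)/def2-SVP as the reference, ωB97X-D/def2-SVP//B3LYP-D3(BJ)/def2-SVP gives a barrier, counted from the separated molecules, that is 4.6 kcal/mol higher, in electronic energy in the gas phase. Keep that functional and change the basis set. With B3LYP-D3(BJ)/def2-SVP as the reference, ωB97X-D/6-311+G(d,p)//B3LYP-D3(BJ)/def2-SVP gives a barrier, counted from the separated molecules, that is 6.2 kcal/mol higher, in electronic energy in the gas phase. One more basis set with that functional remains. With B3LYP-D3(BJ)/def2-SVP as the reference, ωB97X-D/def2-TZVP//B3LYP-D3(BJ)/def2-SVP gives a barrier, counted from the separated molecules, that is 9.1 kcal/mol higher, in electronic energy in the gas phase.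

Now for the barriers themselves, in the same order. Your reference is a barrier that comes to 10.6 kcal/mol in electronic energy above the separated molecules at B3LYP-D3(BJ)/def2-SVP in the gas phase. Next comes a barrier that comes to 14.6 kcal/mol in electronic energy above the separated molecules at PBE0-D3(BJ)/def2-TZVP//B3LYP-D3(BJ)/def2-SVP in the gas phase. The third entry is a barrier that comes to 15.2 kcal/mol in electronic energy above the separated molecules at ωB97X-D/def2-SVP//B3LYP-D3(BJ)/def2-SVP in the gas phase. After it you have a barrier that comes to 16.8 kcal/mol in electronic energy above the separated molecules at ωB97X-D/6-311+G(d,p)//B3LYP-D3(BJ)/def2-SVP in the gas phase. The series closes with a barrier that comes to 19.7 kcal/mol in electronic energy above the separated molecules at ωB97X-D/def2-TZVP//B3LYP-D3(BJ)/def2-SVP in the gas phase.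

What about the two ends of the path? Your reference here is a -27.9 kcal/mol reaction energy in electronic energy between the separate, relaxed molecules of the two sides at B3LYP-D3(BJ)/def2-SVP in the gas phase. Next comes a -29.9 kcal/mol reaction energy in electronic energy between the separate, relaxed molecules of the two sides at PBE0-D3(BJ)/def2-TZVP//B3LYP-D3(BJ)/def2-SVP in the gas phase. The third entry is a -34.2 kcal/mol reaction energy in electronic energy between the separate, relaxed molecules of the two sides at ωB97X-D/def2-SVP//B3LYP-D3(BJ)/def2-SVP in the gas phase. After it you have a -30.5 kcal/mol reaction energy in electronic energy between the separate, relaxed molecules of the two sides at ωB97X-D/6-311+G(d,p)//B3LYP-D3(BJ)/def2-SVP in the gas phase. The series closes with a -27.1 kcal/mol reaction energy in electronic energy between the separate, relaxed molecules of the two sides at ωB97X-D/def2-TZVP//B3LYP-D3(BJ)/def2-SVP in the gas phase.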